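Which bonds have to be made and broken, and between which labelled atoms, to carry `COC(=O)c1ccc(/[N:4]=[C:2](\C)[N-:1][N+:6]#[C:8]C)cc1>>COC(=O)c1ccc(-[n:4]2[c:8](C)[n:6][n:1][c:2]2C)cc1` from left to right?

The step drawn here, read from left to right, is a ring closure of an N-imidoyl nitrile imine to a 4H-1,2,4-triazole.

Let us take the bonds one at a time. C8-N4 is the one new bond that forms, and no bond breaks outright; the other changes are changes of bond order between atoms that are already joined. C2-N4, the double bond of the imidoyl unit, drops to a single bond. N1-C2, drawn single in the reactant, rises to a double bond. C8-N6, drawn triple in the reactant, is drawn double in the product.

Now the atoms themselves. The reactant holds an open chain of five atoms, N4, C2, N1, N6 and C8, with a formal negative charge on N1 and a formal positive charge on N6. The product is drawn with neither formal charge. The two ends of the chain are N4 and C8, and joining them gives a five-membered ring of three nitrogens and two carbons. In that ring, N1 and N6 carry no substituent. C2 carries a methyl group, and C8 carries a methyl group. N4 carries a benzene ring, and a methyl ester group stands para to N4 on that benzene ring.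

The geometries are those optimised in the gas phase, and a solvent model enters by single-point energies on them; the level is B3LYP-D3(BJ)/def2-SVP throughout, and the kind of energy is electronic; as its zero a barrier has the reactant at its lowest located minimum. This step's barrier is 5.3 kcal/mol in the gas phase and 5.8 kcal/mol in a conductor-like polarizable continuum model of toluene, a shift of +0.5 kcal/mol with the change of medium. In the class as counted, 44 steps, the shift of the barrier has +0.5 kcal/mol as its median and +0.2 kcal/mol to +0.8 kcal/mol as the span of eight in ten; this step is one of the counted; it lies within that span. Turning to a further step of this class, the estimate of the barrier in the conductor-like model of toluene is the value in the gas phase plus 0.5 kcal/mol, in most cases within 0.3 kcal/mol, the farthest that the span runs from its median; what the margin covers is the shift's spread among the counted steps, not a model's error; more than half of the median shift is margin here (0.3 kcal/mol of 0.5 kcal/mol): the direction carries to a further step, the size much less so. For the step at hand, 5.3 kcal/mol plus 0.5 kcal/mol gives 5.8 kcal/mol, the very value computed in the conductor-like model of toluene, to the tenth; without the 0.5 kcal/mol of the rule the gap is 0.5 kcal/mol.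

How often such an estimate holds was counted on some computed cases of the class; for further cases it may hold less often.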